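Which bonds change when a terminal alkyne adds boron trichloride, and what barrier belongs to that step? The alkyne is `CC(C)(c1c(F)c(F)c(F)c(F)c1F)[C:7]#[CH:9]`. Its internal carbon C7 is bonded to a quaternary carbon that bears two methyl groups and a pentafluorophenyl ring, a six-membered carbon ring with fluorine on all five remaining positions. Its terminal carbon C9 bears one hydrogen and is joined to C7 by the triple bond. The second molecule is `Cl[B:6](Cl)[Cl:3]`, boron trichloride, in which B6 bears three chlorine atoms, one of them labelled Cl3. The product as drawn is `CC(C)(c1c(F)c(F)c(F)c(F)c1F)/[C:7](=[CH:9]/[Cl:3])[B:6](Cl)Cl`. The step drawn here, read from left to right, is a haloboration of an alkyne, boron and the halogen adding to one side over four centres. Two bonds are new, C7-B6 and C9-Cl3, and B6-Cl3 breaks: the chlorine Cl3 passes from boron to C9, and B6 forms its bond to C7. C7-C9, a triple bond in the alkyne, is a double bond in the product. In the product, B6 holds two chlorine atoms and C7, C7 also bears the quaternary carbon, and C9 bears Cl3 and its hydrogen. Gas phase, electronic energies, barriers from the separated molecules; the geometries come from B3LYP-D3(BJ)/def2-SVP. +5.4 kcal/mol: by so much this step's barrier moves from B3LYP-D3(BJ)/def2-SVP, 13.0 kcal/mol, to ωB97M-V/def2-TZVP, 18.4 kcal/mol. The median move among 87 steps of its class computed alike is +4.5 kcal/mol; eight of ten are found in the span from +3.1 kcal/mol to +5.2 kcal/mol: this step lies over the upper end of that span. A next step of this class computed alike: its barrier at B3LYP-D3(BJ)/def2-SVP plus the class's median, give or take 1.4 kcal/mol, is what to expect at ωB97M-V/def2-TZVP: it held in eight of ten or more of these steps. Left as they are, this step's two barriers are 5.4 kcal/mol apart; the median puts the sum at 17.5 kcal/mol, a distance of 0.9 kcal/mol: within the allowance; that allowance is the span's longer side from the median: a step can lie beyond the end nearer the median and within the allowance. This step belongs to the 87 steps counted.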